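What does it cost in energy for one nitrogen atom to take a carbon away from its bromine? Before any figure can be weighed, the structures have to be read: `c1cc(ccc1[C@]1(C#N)SC[C@H](CS1)[N:8](CCCC)CCCC)Cl.[CH2:6](C=C)[Br:1]>>[CH2:6]([N+:8](CCCC)(CCCC)[C@H]1CS[C@@](SC1)(c1ccc(cc1)Cl)C#N)C=C.[Br-:1]`.

The step is a displacement of halide from an alkyl halide by a tertiary amine.

What sits on the reacting atoms? N8 carries two butyl chains and one ring carbon, and on the left of the arrow it has no bond to C6. That ring has six members, two of them sulfur atoms. The ring carbon between the two sulfur atoms bears a cyano group and a benzene ring with a chlorine on it. In the allyl bromide, C6 is a methylene carbon that holds Br1 and is joined to the carbon-carbon double bond. On the right of the arrow, N8 has four carbon neighbours and a formal positive charge, and Br1 stands alone as bromide. Two bonds change: N8-C6 forms and C6-Br1 breaks.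

A drawing cannot say what these bonds look like at the transition state. How long is each there, set beside the same bonds in the reactant and the product? For reference, the calculation yields a C6-Br1 length of 1.96 Å at the start of the path and N8-C6 at 1.53 Å at the product end of the path. The saddle point shows lengths of 1.95 Å for N8-C6 and 2.67 Å for C6-Br1 in the transition state.

Lengths alone leave open how much of each bond is present. Wiberg bond orders and charges come from GFN2-xTB. On that count the saddle point has an N8-C6 bond order of 0.39 in the transition structure and a C6-Br1 bond order of 0.39.

Has charge moved between the two molecules, and in which direction? The substrate has given up charge at the saddle point, and the allyl bromide has taken up charge at the transition state.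

That leaves the opening question, and an answer needs its terms stated. The source of the geometries and energies is OrbMol v2, a neural network potential. Values are gas-phase electronic energy, counted from the partners' complex, except where stated. The computation returns a barrier that comes to 35.8 kcal/mol. The path started from one initial conformer. The potential was built to copy ωB97M-V in def2-TZVPD.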